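`C/[N+:8]([CH2-:5])=[CH:4]/C#N.CO/[CH:7]=[CH:6]/C`

Where do the new bonds C4-C7 and C5-C6 have to go, and what has to give way for them? Start from the step as drawn: `C/[N+:8]([CH2-:5])=[CH:4]/C#N.CO/[CH:7]=[CH:6]/C>>CO[C@@H:7]1[C@H:4](C#N)[N:8](C)[CH2:5][C@H:6]1C`. The step drawn here, read from left to right, is a 1,3-dipolar cycloaddition of an azomethine ylide to an alkene.

On the left you have two molecules. The ylide is a chain of three atoms, C4, N8 and C5. N8 bears the positive formal charge, a methyl group and a double bond to C4; C5 is a methylene end with the negative formal charge; C4 holds one hydrogen and the cyano group. In the alkene, the double bond joins C7, which bears a methoxy group, to C6, which bears a methyl group. What do you find on the right? One neutral molecule with a five-membered ring, running N8, C4, C7, C6, C5 and back to N8. Which bonds are new? C4-C7 forms and C5-C6 forms. And which are gone? No atom leaves its partner here; what is lost is double-bond character. C7-C6 drops to a single bond, and the carbon-nitrogen double bond of the ylide becomes a single bond as well. N8 carries no formal charge on this side. Three ring carbons, C4, C6 and C7, carry a drawn configuration.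

The geometries come from B3LYP-D3(BJ)/def2-SVP and stay the same at both levels; electronic energies in the gas phase are used throughout; a reaction energy is the difference between the separate, relaxed molecules of the two sides. For this step the calculation gives a reaction energy of -53.8 kcal/mol at B3LYP-D3(BJ)/def2-SVP and of -47.2 kcal/mol at B3LYP-D3(BJ)/def2-TZVP; that is a shift of +6.6 kcal/mol. For this class (449 counted steps), the shift has a median of +6.7 kcal/mol, eight of ten from +5.9 kcal/mol to +8.0 kcal/mol; among those counted, this step lies inside that span. On a further step of the class, the class's rule gives that step's reaction energy at B3LYP-D3(BJ)/def2-TZVP as the one at B3LYP-D3(BJ)/def2-SVP plus 6.7 kcal/mol, allowing 1.3 kcal/mol, as far as that span reaches from the median; the margin is on the shift between the two levels alone, not on how accurate either level is. Applied to this step, the rule turns -53.8 kcal/mol into -47.1 kcal/mol (plus 6.7 kcal/mol), against -47.2 kcal/mol at B3LYP-D3(BJ)/def2-TZVP; the difference, 0.1 kcal/mol, is inside the margin. On the same geometries the more reliable ωB97M-V/def2-TZVP gives this step a reaction energy of -60.9 kcal/mol.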